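In `C[C:9]#[C:3][C:6](=O)[O:2]C` the triple bond C3-C9 carries a methyl group on C9 and the ester carbon C6 on C3. C6 bears a carbonyl oxygen and the methoxy oxygen O2, which in turn holds its own methyl group. The product `C[c:9]1[c:3]([O:2]C)[c:6]1=O` contains a three-membered carbon ring made of C9, C3 and C6; C6 keeps its carbonyl oxygen, C9 keeps its methyl group, and the methoxy group now stands on C3.

Comparing the two drawings gives the list of changes. The methoxy oxygen leaves the carbonyl carbon, which means that C6-O2 breaks. The same oxygen arrives at the neighbouring alkyne carbon, which means that C3-O2 forms. The ring is closed by C6-C9, a new bond between the carbonyl carbon and the methyl-bearing alkyne carbon. C3 and C6 remain bonded throughout. All of this takes place in the same step, and at the saddle point the reacting atoms O2, C3, C6 and C9 form a ring of four atoms.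

The saddle point and the minima on either side of it were optimised at B3LYP-D3(BJ)/def2-SVP in the gas phase; the other levels are single points on those structures. How high is the barrier for moving a methoxy group and closing a ring in one step? How different is the number when the energy is evaluated at another level? A convention comes before the energies: barriers are counted from the minimum at the reactant end of the path; unless something else is named they are given in electronic energy, in the gas phase, at B3LYP-D3(BJ)/def2-SVP.

For the climb to the saddle point, with the saddle point and the minima on both sides kept as optimised at B3LYP-D3(BJ)/def2-SVP, the barrier in electronic energy above the minimum at the reactant end of the path in the gas phase comes to 69.7 kcal/mol at B3LYP-D3(BJ)/def2-SVP, 76.7 kcal/mol at M06-2X/def2-TZVP and 72.6 kcal/mol at ωB97M-V/def2-TZVP.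

The balance between the two minima is treated separately. At the level of the geometry the step has a 14.4 kcal/mol reaction energy in electronic energy between the minima at the two ends of the path at B3LYP-D3(BJ)/def2-SVP in the gas phase. The next level yields a 13.5 kcal/mol reaction energy in electronic energy between the minima at the two ends of the path at M06-2X/def2-TZVP//B3LYP-D3(BJ)/def2-SVP in the gas phase. The remaining one assigns the step a 15.4 kcal/mol reaction energy in electronic energy between the minima at the two ends of the path at ωB97M-V/def2-TZVP//B3LYP-D3(BJ)/def2-SVP in the gas phase.

There remain the differences in barrier against the level of the geometry, taken in the same order. For this saddle point, going from B3LYP-D3(BJ)/def2-SVP to M06-2X/def2-TZVP//B3LYP-D3(BJ)/def2-SVP, in electronic energy in the gas phase, raises the barrier, counted from the minimum at the reactant end of the path, by 7.0 kcal/mol. Likewise, going from B3LYP-D3(BJ)/def2-SVP to ωB97M-V/def2-TZVP//B3LYP-D3(BJ)/def2-SVP, in electronic energy in the gas phase, raises the barrier, counted from the minimum at the reactant end of the path, by 2.9 kcal/mol.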